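I start with the bond that turns. It is a single bond joining two rings, and I have three such bonds in front of me. In each the step is a biaryl-type turn through the plane. Everything I need sits on the carbons and nitrogens flanking each axis, and I read those first. The origin of energies and structures is OrbMol v2, a neural network potential. How do the barriers rank?

Here is the opening drawing: `[c:4]12c(n([cH:8][c:7]2-[c:2]2[c:3]([nH][nH][c:6]2C)=[O:5])C(C)=O)ccc([cH:1]1)OCCC`, molecule A. C7 lies in an indole ring that carries an acetyl group on its nitrogen and a propoxy group on its benzene part. C2 lies in a pyrazolone ring with a methyl group on C6. Around C7-C2 of molecule A, C4 belongs to a fused ring, C8 bears a hydrogen, C6 bears a methyl group and C3 bears a carbonyl oxygen. Going through the plane brings C4 of molecule A past C3 and C8 past C6. H1 sits on the benzene carbon bonded to C4, and O5 sits on C3. Where C4 of molecule A passes C3, H1···O5 closes to 2.02 Å at the saddle. The twist of one ring against the other of molecule A moves from about 40° through 4° at the saddle to about 40°.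

Now the second drawing: `[c:9]1(C)cc(c[cH:16][c:15]1-[n:14]1[c:13]2c(n([c:10]1=O)Cc1n(c3ccc(Cl)cc3c1)CCCC#N)cnc[cH:12]2)OC`, molecule B. Here the axis starts at a ring nitrogen. N14 belongs to a cyclic urea fused to a pyridine ring, and C15 belongs to a benzene ring with a methoxy group. Around N14-C15 of molecule B, C13 belongs to a fused ring, C10 bears a carbonyl oxygen, C9 bears a methyl group and C16 bears a hydrogen. At the saddle point C13 of molecule B faces C16 and C10 faces C9. H12 sits on the pyridine carbon bonded to C13, and H16 sits on C16. On the edge where C13 of molecule B faces C16, the closest contact at the saddle point is H12···H16 at 1.72 Å. The angle between the two ring planes of molecule B goes from about 70° before the turn to 2° in the transition structure and to about 65° after the turn.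

The third drawing is `O(C)c1c[c:18]([c:17](-[c:23]2[c:24]3[n:22]c(c(n([C@H](CC)C4CC4)c3nc[cH:21]2)=O)C)[cH:20]c1Cl)C`, molecule C. C23 lies in a pyridine ring fused to a pyrazinone ring, and C17 lies in a benzene ring with methoxy and chloro groups. Around C23-C17 of molecule C, C21 bears a hydrogen, C24 belongs to a fused ring, C20 bears a hydrogen and C18 bears a methyl group. At the transition state C24 of molecule C faces C20 and C21 faces C18. N22 is the pyrazinone nitrogen bonded to C24, and H20 sits on C20. Where C24 of molecule C passes C20, N22···H20 closes to 1.96 Å at the saddle. The twist about C23-C17 of molecule C reads 0° at the transition state, against about 60° before the turn and about 60° after the turn.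

I turn to the energies. Barriers start from the first minimum, in gas-phase electronic energy. I write down a 2.8 kcal/mol barrier for molecule A. A single starting conformer stands behind each barrier. The end of molecule A lies 1.0 kcal/mol above the start. Next on my page comes a barrier of 12.6 kcal/mol for molecule C. End minus start of molecule C is 0.0 kcal/mol, too little to call one the lower. The last entry is a barrier of 22.9 kcal/mol for molecule B. The end of molecule B lies at 0.0 kcal/mol against the start, which counts as level. One saddle point was located for each molecule, and more may exist. I set the three figures side by side. Ranked by rising barrier: molecule A, molecule C, molecule B. I glance at the outer groups: a propoxy chain on molecule A, a chloroindole arm on molecule B, a cyclopropyl group on molecule C. These molecules differ in more than the groups beside the axis. I add one line about where the figures come from. The potential was built to copy ωB97M-V in def2-TZVPD.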